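The forecaster reasoned that a hydroxyl group was to be handed from one end of a three-carbon unit to the other. It reasoned that the oxygen should bridge the two outer carbons in a ring of four atoms, with no partner at hand to carry the group.

What do the drawn structures show? The reactant is `C/[C:8](O)=[C:5](/C)[C@H:9](N)[OH:1]` and the product is `C[C:8](O)([OH:1])/[C:5](C)=[CH:9]/N`. The bond C9-O1 breaks, and the bond C8-O1 forms. C8-C5 drops to a single bond, and C9-C5 rises to a double bond. C9 carries an amino group, C8 carries a hydroxyl group and a methyl group, and C5 carries a methyl group. The reacting atoms C8, C5, C9 and O1 form a ring of four atoms at the transition state.

How high did the forecaster expect the barrier to be? The forecaster argued that a four-membered arrangement should be costly. It thought that the nitrogen lone pair would support positive character on C9 as the oxygen departs, and that this should ease the breaking of the old bond. The forecaster held that the hydroxyl group already on C8 would make that carbon a reluctant receiver of the incoming oxygen. A barrier eased by the amino group yet still high was expected.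

Where did it expect the oxygen to sit? The forecaster pictured both carbon-oxygen distances as long and alike. It expected the breaking bond to be somewhat the shorter of the two, since it thought departure would be easier than arrival. The forecaster judged the two sides to be of like stability, so it expected a central transition state.

What does the saddle point look like? The calculation gives 2.34 Å for C8-O1 and 2.31 Å for C9-O1 at the transition state. For what comes next, by bond order is meant the Wiberg bond order in the IAO basis, by charge the IAO charge, at B3LYP-D3(BJ)/def2-SVP on the data set's geometries. The calculation gives C8-O1 with a bond order of 0.23 at the transition state and C9-O1 with a bond order of 0.25. In the carbon frame it gives C8-C5 with a bond order of 1.38 and C9-C5 with a bond order of 1.34. The charges come out as a charge of -0.88 e on O1, a charge of 0.36 e on C8 and a charge of 0.11 e on C9.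

How far has each carbon-oxygen bond come? By the calculation, C8-O1 stands at 22% of its change in bond order, and C9-O1 stands at 75% of its change in bond order. On the average of the two: the two forming and breaking bonds have made 49% of their change in bond order on average.

How are the energies counted? Throughout, barriers are counted from the reactant as the data set optimised it on its own; unless something else is named they are given in electronic energy, in the gas phase, at B3LYP-D3/TZVP. The energies are the RGD1 data set's own, at B3LYP-D3/TZVP; the set assigned the saddle point to this reaction with a trained classifier and reports no path followed from it at a DFT level; bond orders and charges are ours, at B3LYP-D3(BJ)/def2-SVP on the data set's geometries.

How high is the climb? The calculation gives a barrier of 41.2 kcal/mol in electronic energy at B3LYP-D3/TZVP in the gas phase (above the reactant as the data set optimised it on its own). Between the two sides it gives a reaction energy of -8.1 kcal/mol in electronic energy at B3LYP-D3/TZVP in the gas phase (between the molecules of the two sides, each as the data set optimised it on its own). At this level the calculation puts the two sides further apart in stability than was forecast, with the product the lower in energy. For the way back it gives a reverse barrier of 49.3 kcal/mol in electronic energy at B3LYP-D3/TZVP in the gas phase (above the product as the data set optimised it on its own).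

What became of the guesses? On the barrier: the blind forecast of 40.0 kcal/mol for the barrier in electronic energy at B3LYP-D3/TZVP in the gas phase (above the reactant as the data set optimised it on its own) came out 1.2 kcal/mol too low, which counts as a hit. On the look of the saddle point: the blind forecast that the transition state would be central holds: the saddle point is central. On the forming bond: the blind forecast of 2.05 Å for C8-O1 at the transition state came out 0.29 Å too short. On the breaking bond: the forecast of 1.95 Å for C9-O1 came out 0.36 Å too short.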